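In `CC(=O)N(C)c1ccc[c:6]([O:3][C:1](C)=[S:2])c1>>CC(=O)N(C)c1ccc[c:6]([S:2][C:1](C)=[O:3])c1`, the bond to be made is C6-S2 and the bond to be broken is C6-O3. The step drawn here, read from left to right, is a 1,3 shift of an aryl group from oxygen to sulfur in O-aryl thiono compounds. C6 is a carbon of the benzene ring, and the amide nitrogen, which also carries a methyl group, stands on the ring carbon meta to it. On the left, O3 links C6 to C1, and C1 carries a methyl group and a double bond to S2. On the right, S2 links C6 to C1, and C1 keeps its methyl group. Between the two drawings, O3-C1 rises to a double bond and C1-S2 drops to a single bond.

The saddle point between these structures and the minima on both sides were optimised at B3LYP-D3(BJ)/def2-SVP, and every other level in this discussion is a single point on those geometries. How high does the saddle point stand above the reactant at each level? How far does that height differ from one level to another? What reaction energy belongs to each level? What follows concerns this one saddle point and leaves open which of the levels is right. Throughout, unless something else is named, barriers are counted from the reactant at its lowest located minimum and given in electronic energy, in the gas phase, at B3LYP-D3(BJ)/def2-SVP.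

The shifts from the geometry's own level come first. Two of the other levels keep its basis set, and the remaining three use a second one. On the shared basis set, going from B3LYP-D3(BJ)/def2-SVP to B3LYP/def2-SVP//B3LYP-D3(BJ)/def2-SVP, in electronic energy in the gas phase, moves the barrier, counted from the reactant at its lowest located minimum, by 0.4 kcal/mol: the two values count as about the same. Next, going from B3LYP-D3(BJ)/def2-SVP to ωB97X-D/def2-SVP//B3LYP-D3(BJ)/def2-SVP, in electronic energy in the gas phase, raises the barrier, counted from the reactant at its lowest located minimum, by 4.3 kcal/mol. Turning to the second basis set, going from B3LYP-D3(BJ)/def2-SVP to PBE0-D3(BJ)/def2-TZVP//B3LYP-D3(BJ)/def2-SVP, in electronic energy in the gas phase, lowers the barrier, counted from the reactant at its lowest located minimum, by 1.1 kcal/mol. In the next case, going from B3LYP-D3(BJ)/def2-SVP to M06-2X/def2-TZVP//B3LYP-D3(BJ)/def2-SVP, in electronic energy in the gas phase, raises the barrier, counted from the reactant at its lowest located minimum, by 4.8 kcal/mol. Finally, going from B3LYP-D3(BJ)/def2-SVP to ωB97M-V/def2-TZVP//B3LYP-D3(BJ)/def2-SVP, in electronic energy in the gas phase, raises the barrier, counted from the reactant at its lowest located minimum, by 2.0 kcal/mol.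

Now the barriers themselves, taken in the same order and beginning at the geometry's own level. The reference value is a 41.1 kcal/mol barrier at B3LYP-D3(BJ)/def2-SVP in the gas phase, in electronic energy, above the reactant at its lowest located minimum. Next comes a 41.5 kcal/mol barrier at B3LYP/def2-SVP//B3LYP-D3(BJ)/def2-SVP in the gas phase, in electronic energy, above the reactant at its lowest located minimum. The step then shows a 45.4 kcal/mol barrier at ωB97X-D/def2-SVP//B3LYP-D3(BJ)/def2-SVP in the gas phase, in electronic energy, above the reactant at its lowest located minimum. With the second basis set, the saddle point carries a 40.0 kcal/mol barrier at PBE0-D3(BJ)/def2-TZVP//B3LYP-D3(BJ)/def2-SVP in the gas phase, in electronic energy, above the reactant at its lowest located minimum. Its next value is a 45.9 kcal/mol barrier at M06-2X/def2-TZVP//B3LYP-D3(BJ)/def2-SVP in the gas phase, in electronic energy, above the reactant at its lowest located minimum. The series ends with a 43.1 kcal/mol barrier at ωB97M-V/def2-TZVP//B3LYP-D3(BJ)/def2-SVP in the gas phase, in electronic energy, above the reactant at its lowest located minimum.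

The reaction energies stand on the same structures and come in the same order. The geometry's own level yields a reaction energy of -12.6 kcal/mol at B3LYP-D3(BJ)/def2-SVP in the gas phase, in electronic energy, between the reactant and the product, each at its lowest located minimum. Next stand a reaction energy of -11.6 kcal/mol at B3LYP/def2-SVP//B3LYP-D3(BJ)/def2-SVP in the gas phase, in electronic energy, between the reactant and the product, each at its lowest located minimum and a reaction energy of -11.7 kcal/mol at ωB97X-D/def2-SVP//B3LYP-D3(BJ)/def2-SVP in the gas phase, in electronic energy, between the reactant and the product, each at its lowest located minimum. On the second basis set, the step has a reaction energy of -14.3 kcal/mol at PBE0-D3(BJ)/def2-TZVP//B3LYP-D3(BJ)/def2-SVP in the gas phase, in electronic energy, between the reactant and the product, each at its lowest located minimum, then a reaction energy of -11.9 kcal/mol at M06-2X/def2-TZVP//B3LYP-D3(BJ)/def2-SVP in the gas phase, in electronic energy, between the reactant and the product, each at its lowest located minimum. The series ends with a reaction energy of -13.1 kcal/mol at ωB97M-V/def2-TZVP//B3LYP-D3(BJ)/def2-SVP in the gas phase, in electronic energy, between the reactant and the product, each at its lowest located minimum.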